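`O=[N+]([O-])/[CH:8]=[CH:6]/[CH:7]=[CH2:4].C=CC(=O)[CH:2]=[CH2:5]`

Bonds to make and rework, by label: C4-C5 and C8-C2 are new, and C7-C6, C4-C7, C6-C8 and C5-C2 change order, all in `O=[N+]([O-])/[CH:8]=[CH:6]/[CH:7]=[CH2:4].C=CC(=O)[CH:2]=[CH2:5]>>C=CC(=O)[C@H:2]1[C@@H:8]([N+](=O)[O-])[CH:6]=[CH:7][CH2:4][CH2:5]1`. The step drawn here, read from left to right, is a Diels-Alder reaction.

The diene is `O=[N+]([O-])/[CH:8]=[CH:6]/[CH:7]=[CH2:4]`: a chain of four carbons running C8, C6, C7, C4, with double bonds at C6-C8 and C4-C7 and a single bond at C7-C6 between them. C4 is a bare methylene end. C8, at the other end of the chain, carries one hydrogen and the nitro group, whose nitrogen is drawn with a formal plus charge and one of whose oxygens is drawn with a formal minus charge.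

The dienophile is `C=CC(=O)[CH:2]=[CH2:5]`, divinyl ketone: a carbonyl carbon flanked by two vinyl groups that are identical as drawn, and the labels simply pick one of them. In that vinyl group, C5 is the methylene end and C2 is the carbon attached to the carbonyl. The carbonyl and the other vinyl group stay as drawn.

The ends pair up like this: methylene end C4 meets methylene end C5, and C8 meets C2. So C4-C5 forms and C8-C2 forms in the same step. C6-C8, C4-C7 and C5-C2 each drop to a single bond, and C7-C6 rises to a double bond. The transition state is endo, with the diene s-cis and the reacting atoms in a ring of six atoms.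

The product has a new ring of six carbons. C2 now bears the carbonyl with its remaining vinyl group, C8 bears the nitro group, and these two neighbours are stereocentres as drawn.

On geometries from B3LYP-D3(BJ)/def2-SVP throughout: electronic energies in the gas phase, with barriers from the separated molecules. The barrier of this step: 17.2 kcal/mol at B3LYP/def2-SVP; 5.4 kcal/mol at B3LYP-D3(BJ)/def2-SVP; the move, -11.8 kcal/mol. Its class, 3,831 steps computed alike, has a median of -10.5 kcal/mol for that change, with eight of ten from -12.3 kcal/mol to -9.0 kcal/mol: this step lies inside that span. The barrier at B3LYP/def2-SVP with the class's median added came within 1.8 kcal/mol of the barrier at B3LYP-D3(BJ)/def2-SVP in eight of ten or more of these steps: allow for as much on a next step of the class. For this step the sum is 6.7 kcal/mol and the barrier at B3LYP-D3(BJ)/def2-SVP 5.4 kcal/mol: 1.3 kcal/mol apart, within the allowance.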